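In `[CH2:6]=[CH:2][CH2:5][O:8][C:3](=[CH2:1])c1cc(F)cc(F)c1` the reacting atoms are an allyl group and a vinyl group joined through one oxygen. O8 carries the methylene carbon C5 on one side and C3 on the other. C3 bears the difluorophenyl ring and the terminal methylene C1, while the allyl part ends in the unsubstituted methylene C6. To reach `[CH2:5]=[CH:2][CH2:6][CH2:1][C:3](=[O:8])c1cc(F)cc(F)c1`, C1-C6 forms and O8-C5 breaks. C3-O8 rises to a double bond, as does C5-C2, whereas C1-C3 drops to a single bond, and C2-C6 likewise. At the transition state the reacting atoms form a ring of six atoms, in the boat shape.

From the structures one would expect the aryl group on C3 to stabilise the developing carbonyl group. The forecaster reasoned that the fluorinated ring would bring the barrier somewhat under that of a plain alkyl enol ether. It reasoned that a boat arrangement should cost more than a chair, and that this extra cost should be added to a chair estimate. For the reaction energy, the forecaster argued that trading a carbon-carbon double bond for a carbon-oxygen double bond should be strongly favourable. The forecaster thought that conjugation of the new ketone with the ring would help further.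

A convention is needed for what comes next: barriers are counted from the reactant at its lowest located minimum; unless something else is named they are given in electronic energy, in the gas phase, at ωB97M-V/def2-TZVP//B3LYP-D3(BJ)/def2-SVP. For this saddle point the calculation finds a barrier in electronic energy above the reactant at its lowest located minimum at ωB97M-V/def2-TZVP//B3LYP-D3(BJ)/def2-SVP in the gas phase that comes to 33.6 kcal/mol. As to the height of the climb, the blind forecast of 30.0 kcal/mol for the barrier in electronic energy above the reactant at its lowest located minimum at ωB97M-V/def2-TZVP//B3LYP-D3(BJ)/def2-SVP in the gas phase lies 3.6 kcal/mol under the calculated value. The blind forecast of -20.0 kcal/mol for the reaction energy in electronic energy between the separate, relaxed molecules of the two sides at ωB97M-V/def2-TZVP//B3LYP-D3(BJ)/def2-SVP in the gas phase lies 0.4 kcal/mol over the calculated value and counts as a hit.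

The same saddle point carries other numbers once the kind of energy is changed. With the vibrational ground state included, going from electronic energy to electronic energy with zero-point energy at B3LYP-D3(BJ)/def2-SVP in the gas phase lowers the barrier, counted from the reactant at its lowest located minimum, by 1.2 kcal/mol. One step on, going from electronic energy to enthalpy at B3LYP-D3(BJ)/def2-SVP in the gas phase lowers the barrier, counted from the reactant at its lowest located minimum, by 1.6 kcal/mol. For the free energy, going from electronic energy to free energy (harmonic, 1 atm) at B3LYP-D3(BJ)/def2-SVP in the gas phase moves the barrier, counted from the reactant at its lowest located minimum, by 0.1 kcal/mol, which counts as about the same. With the low modes treated differently, going from electronic energy to free energy (low modes after Grimme, 1 atm) at B3LYP-D3(BJ)/def2-SVP in the gas phase moves the barrier, counted from the reactant at its lowest located minimum, by 0.3 kcal/mol, which counts as about the same.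

The level of theory is the second variable, applied to unchanged geometries: the barrier in electronic energy above the reactant at its lowest located minimum in the gas phase, always with the saddle point and the minima on both sides as optimised at B3LYP-D3(BJ)/def2-SVP, comes to 27.7 kcal/mol at B3LYP-D3(BJ)/def2-SVP, 29.9 kcal/mol at B3LYP/6-31G(d), 26.6 kcal/mol at B3LYP-D3(BJ)/def2-TZVP, 34.7 kcal/mol at M06-2X/def2-TZVP and 33.6 kcal/mol at ωB97M-V/def2-TZVP. Among the shifts against the level of the geometry, set against B3LYP-D3(BJ)/def2-SVP, M06-2X/def2-TZVP//B3LYP-D3(BJ)/def2-SVP raises the barrier, counted from the reactant at its lowest located minimum, by 7.0 kcal/mol, both in electronic energy in the gas phase. In the other direction, set against B3LYP-D3(BJ)/def2-SVP, B3LYP-D3(BJ)/def2-TZVP//B3LYP-D3(BJ)/def2-SVP lowers the barrier, counted from the reactant at its lowest located minimum, by 1.1 kcal/mol, both in electronic energy in the gas phase.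

The standard state remains. For a dissolved species a free energy is conventionally referred to a fixed molar concentration and not to the pressure of an ideal gas. On that convention the rearrangement has a barrier in free energy (harmonic, 1 M) above the reactant at its lowest located minimum at ωB97M-V/def2-TZVP//B3LYP-D3(BJ)/def2-SVP in the gas phase that comes to 33.7 kcal/mol.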